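`C[C:2](=O)[O:9]/[CH:5]=[CH:6]\[C:4](c1c(F)c(F)c(F)c(F)c1F)=[O:1]>>C[C:2](=O)[O:1]/[C:4](c1c(F)c(F)c(F)c(F)c1F)=[CH:6]\[CH:5]=[O:9]`

`C[C:2](=O)[O:9]/[CH:5]=[CH:6]\[C:4](c1ccccn1)=[O:1]>>C[C:2](=O)[O:1]/[C:4](c1ccccn1)=[CH:6]\[CH:5]=[O:9]`

The two reactions drawn here belong to one class: read from left to right, each is a 1,5-shift of an acyl group between the two oxygens of an enol ester of a 1,3-dicarbonyl compound.

One group differs between the two structures: the pentafluorophenyl member carries a pentafluorophenyl ring on C4, and the 2-pyridyl member carries a pyridine ring on C4. Both rings have six atoms. In the pentafluorophenyl ring, each of the five carbons not bonded to C4 bears a fluorine. In the pyridine ring, the carbon bonded to C4 has the ring nitrogen as a neighbour.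

The rest of each reactant is the same open chain. An acetyl group sits on O9 as an ester, through its carbonyl carbon C2. O9 is joined to C5, C5 is double-bonded to C6, and C6 is bonded to the ketone carbon C4, whose carbonyl oxygen is O1.

In both reactions the acetyl group is handed from O9 to O1: O1-C2 forms and O9-C2 breaks. Along the chain, O1-C4 drops to a single bond, C4-C6 rises to a double bond, C6-C5 drops to a single bond, and C5-O9 rises to a double bond.

The varied ring stands directly on C4, and its bond to C4 stays intact. C4 itself neither forms nor breaks a bond; it is next to O1, the atom that takes up the new bond to C2.

Each product is again an enol ester. The acetyl group sits on O1, C4 carries the ring and is double-bonded to C6, and C5 is now an aldehyde carbon with O9 as its oxygen.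

Electronic energy and the level B3LYP-D3(BJ)/def2-SVP hold for every barrier here; each structure is the one optimised in the gas phase, and the solvent model is laid on it by a single point; for either member a barrier is the height above the reactant at its lowest located minimum; no lower barrier is named where the two lie within 1.0 kcal/mol. In the gas phase, the pentafluorophenyl member has a barrier of 17.0 kcal/mol and the 2-pyridyl member one of 14.4 kcal/mol: the 2-pyridyl member has the lower one, by 2.6 kcal/mol. For the pentafluorophenyl member the barrier in a conductor-like polarizable continuum model of acetonitrile is 18.1 kcal/mol, for the 2-pyridyl member it is 15.5 kcal/mol; the gap is 2.6 kcal/mol, and the lower barrier is the 2-pyridyl member's. The barriers move by +1.1 kcal/mol for the pentafluorophenyl member and by +1.1 kcal/mol for the 2-pyridyl member between the gas phase and the conductor-like model of acetonitrile: taken as the 2-pyridyl member's barrier less the pentafluorophenyl member's, the gap is -2.6 kcal/mol before the change and after, no move to the tenth. For the 311 pairs counted in this class, which 235 reactions make up, the sizes of the moves have these medians: 0.5 kcal/mol for a barrier, 0.3 kcal/mol for a gap; for eight of ten gaps the move is 0.8 kcal/mol or less; the order that is called in the gas phase, in 175 pairs, stands in the conductor-like model of acetonitrile in 149, is turned round in none and is too close to call in 26; this pair is among those counted. Turning to a further pair of the class, what the gap is in the gas phase serves as the estimate in the conductor-like model of acetonitrile, and 0.8 kcal/mol is what eight of ten keep within; against a gap's 0.3 kcal/mol, a barrier's own median move is 0.5 kcal/mol: more, but not twice as much; none of these numbers says how accurate the continuum model is. This pair's gap moves by 0.0 kcal/mol, within the 0.8 kcal/mol that eight of ten keep; the pair's order holds: the 2-pyridyl member has the lower barrier in the gas phase and in the conductor-like model of acetonitrile.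

How often such an estimate holds was counted on some computed cases of the class; for further cases it may hold less often.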